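What sits on the reacting atoms of `CC(C)(C)[N:3]=[N+:1]=[N-:4].C[C:9]([N+](=O)[O-])=[CH2:2]>>CC(C)(C)[N:3]1[N:1]=[N:4][C@:9](C)([N+](=O)[O-])[CH2:2]1`? In the azide, N3 carries a tert-butyl group, N1 stands in the middle of the chain, and N4 at its open end carries no group at all. In the alkene, C9 carries both a methyl group and a nitro group, while C2 is a bare methylene end.

As drawn, from left to right, this step is a 1,3-dipolar cycloaddition of an azide to an alkene.

What must change? Two bonds form, N3-C2 and N4-C9. C2-C9 and N3-N1 each drop to a single bond. The product holds a ring of five atoms.

How high should the barrier be? The forecaster reasoned that the nitro group on C9 would make the alkene electron poor and give the azide a low-lying partner orbital. It reasoned that this should hold the barrier below that of an unactivated alkene. The forecaster mistakenly judged that the drawn pairing of N4 with C9 would lose part of the ideal orbital match; this orientation is in fact the matched one, as it joins the azide's nucleophilic end, N3, to the alkene's electrophilic carbon, C2. And how much energy should the step release? The forecaster thought that two new sigma bonds would make the step clearly downhill. It expected the substituted carbon C9 to trim that gain.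

Before any number means anything, one has to ask what it is counted from. Unless something else is named, barriers are counted from the separated molecules and given in electronic energy, in the gas phase, at ωB97M-V/def2-TZVP//B3LYP-D3(BJ)/def2-SVP. The calculation finds a barrier of 15.0 kcal/mol at ωB97M-V/def2-TZVP//B3LYP-D3(BJ)/def2-SVP in the gas phase, in electronic energy, above the separated molecules. The blind forecast of 21.0 kcal/mol for the barrier in electronic energy above the separated molecules at ωB97M-V/def2-TZVP//B3LYP-D3(BJ)/def2-SVP in the gas phase proved 6.0 kcal/mol too high.

Is that the whole answer? The same saddle point, with zero-point energy included, has a barrier of 16.2 kcal/mol at ωB97M-V/def2-TZVP//B3LYP-D3(BJ)/def2-SVP in the gas phase, in electronic energy with zero-point energy, above the separated molecules. And the enthalpy? Here the saddle point has a barrier of 15.7 kcal/mol at ωB97M-V/def2-TZVP//B3LYP-D3(BJ)/def2-SVP in the gas phase, in enthalpy, above the separated molecules.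

The free energy of activation is the difference in free energy between the saddle point and the separated molecules at a chosen temperature and standard state. The harmonic treatment brings a barrier of 29.6 kcal/mol at ωB97M-V/def2-TZVP//B3LYP-D3(BJ)/def2-SVP in the gas phase, in free energy (harmonic, 1 atm), above the separated molecules. What of the low modes? Their treatment after Grimme brings a barrier of 30.0 kcal/mol at ωB97M-V/def2-TZVP//B3LYP-D3(BJ)/def2-SVP in the gas phase, in free energy (low modes after Grimme, 1 atm), above the separated molecules. The standard state still has to be named, and that value becomes a barrier of 28.1 kcal/mol at ωB97M-V/def2-TZVP//B3LYP-D3(BJ)/def2-SVP in the gas phase, in free energy (low modes after Grimme, 1 M), above the separated molecules.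

Does the method matter? One set of structures, the saddle point and the minima on both sides as optimised at B3LYP-D3(BJ)/def2-SVP, gives a barrier in electronic energy above the separated molecules in the gas phase of 9.6 kcal/mol at B3LYP-D3(BJ)/def2-SVP, 14.2 kcal/mol at B3LYP-D3(BJ)/def2-TZVP, 13.3 kcal/mol at M06-2X/6-311+G(d,p), 12.9 kcal/mol at ωB97X-D/def2-SVP and 15.0 kcal/mol at ωB97M-V/def2-TZVP.

What remains is the medium. At B3LYP-D3(BJ)/def2-SVP, in electronic energy, the SMD (solvation model based on density) continuum model of acetonitrile in place of the gas phase moves the barrier, counted from the separated molecules, by 0.4 kcal/mol: the two values count as about the same. The same question can be put for toluene: at B3LYP-D3(BJ)/def2-SVP, in electronic energy, the SMD (solvation model based on density) continuum model of toluene in place of the gas phase moves the barrier, counted from the separated molecules, by 0.4 kcal/mol: the two values count as about the same.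

Where does the step lead? The path ends with a reaction energy of -24.0 kcal/mol at ωB97M-V/def2-TZVP//B3LYP-D3(BJ)/def2-SVP in the gas phase, in electronic energy, between the minima at the two ends of the path. The blind forecast of -30.0 kcal/mol for the reaction energy in electronic energy between the separate, relaxed molecules of the two sides at ωB97M-V/def2-TZVP//B3LYP-D3(BJ)/def2-SVP in the gas phase proved 0.4 kcal/mol too low, which counts as a hit.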